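Methyl groups and a chain ending in a cyano group sit on and next to the reacting atoms of `C[S@:8](=[O:1])[C:4](C)(C)[CH2:9]CCC#N>>C[S:8][OH:1].C[C:4](C)=[CH:9]CCC#N`. The step drawn here, read from left to right, is a sulfoxide syn elimination. The reactant is one open-chain molecule. Sulfur S8 bears a methyl group and the oxygen O1, and its third substituent is C4. C4 carries two methyl groups and is joined to C9, a methylene carbon that holds H9 and a chain of two methylene groups ending in the cyano group. One bond forms and two break. C9-H9 breaks and H9-O1 forms, which moves this hydrogen from carbon to the sulfoxide oxygen. C4-S8 breaks, which parts the sulfur from the carbon skeleton. C9-C4 rises to a double bond, and S8-O1 drops to a single bond. Two molecules come out. In the small sulfur compound, S8 bears its methyl group and O1, and O1 now bears the former H9 as a hydroxyl group. In the alkene, C4 bears two methyl groups and the new double bond, and C9 bears one hydrogen and the cyano-ended chain. Gas phase, electronic energies, barriers from the reactant at its lowest located minimum; the geometries come from B3LYP-D3(BJ)/def2-SVP. This step's barrier is 22.6 kcal/mol at B3LYP-D3(BJ)/def2-SVP and 28.3 kcal/mol at B3LYP-D3(BJ)/def2-TZVP: it moves by +5.7 kcal/mol. In its class 121 steps are computed alike, median move +6.1 kcal/mol; eight of ten of those steps lie between +5.0 kcal/mol and +7.2 kcal/mol: this step lies inside that span. For a next step computed alike, put the B3LYP-D3(BJ)/def2-TZVP barrier at the B3LYP-D3(BJ)/def2-SVP barrier plus the class's median, allowance 1.1 kcal/mol: eight of ten or more of the steps counted came within the allowance. This step's own barriers, 22.6 kcal/mol at B3LYP-D3(BJ)/def2-SVP and 28.3 kcal/mol at B3LYP-D3(BJ)/def2-TZVP, differ by 5.7 kcal/mol; the class's median added gives a sum of 28.7 kcal/mol, 0.4 kcal/mol away: within the allowance. This step belongs to the 121 steps counted.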